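Read from the structures as drawn, the reactant `[H]/N=C\[N:9](N)[CH2:4][CH3:6]` carries three groups on the nitrogen N9: an amino group, a formimidoyl arm with its own imine hydrogen, and an ethyl group. The ethyl group holds all the carbon atoms that react. C4 is the methylene carbon bonded to N9, H4 is one of its two hydrogens, and C6 is the terminal methyl carbon.

The labelled reaction is `[H]/N=C\[N:9](N)[CH2:4][CH3:6]>>[H]/N=C\[N+:9](N)=[C-:4]\[H].[CH4:6]`. The products are methane, `[CH4:6]`, and the fragment `[H]/[C-:4]=[N+:9](N)/C=N\[H]`, in which N9 is drawn with a positive formal charge and C4 with a negative one. Three changes can be read from this. The bond C4-C6 breaks, so the methyl group leaves. The bond C4-H4 breaks as well, and C6-H4 forms, so the hydrogen that C4 gives up ends on the departing carbon. C4 keeps one hydrogen. The bond C4-N9, drawn single in the reactant, rises to a double bond in the product. At the saddle point the reacting atoms C4, C6 and H4 form a ring of three atoms.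

The saddle point and the minima on both sides of it were optimised at B3LYP-D3(BJ)/def2-SVP; each other level enters as a single point on those geometries. Two questions are open. How high is the barrier for expelling methane from one carbon atom in this way? And how does the number move when the level is changed?

For the energies a convention is needed: what follows is electronic energy at B3LYP-D3(BJ)/def2-SVP in the gas phase wherever nothing else is named, with each barrier counted from the minimum at the reactant end of the path. For the extrusion from C4, the barrier in electronic energy above the minimum at the reactant end of the path in the gas phase, always with the saddle point and the minima on both sides as optimised at B3LYP-D3(BJ)/def2-SVP, comes to 79.3 kcal/mol at B3LYP-D3(BJ)/def2-SVP, 79.3 kcal/mol at B3LYP/def2-SVP, 83.7 kcal/mol at M06-2X/def2-TZVP and 83.1 kcal/mol at ωB97M-V/def2-TZVP.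

The reaction energies belong to a separate question: where does the product pair lie against the reactant? At the geometry's own level the calculation gives a reaction energy of 57.6 kcal/mol in electronic energy between the minima at the two ends of the path at B3LYP-D3(BJ)/def2-SVP in the gas phase. Taking the same functional name next, the calculation gives a reaction energy of 56.5 kcal/mol in electronic energy between the minima at the two ends of the path at B3LYP/def2-SVP//B3LYP-D3(BJ)/def2-SVP in the gas phase. The third level yields a reaction energy of 56.2 kcal/mol in electronic energy between the minima at the two ends of the path at M06-2X/def2-TZVP//B3LYP-D3(BJ)/def2-SVP in the gas phase. From the fourth comes a reaction energy of 54.5 kcal/mol in electronic energy between the minima at the two ends of the path at ωB97M-V/def2-TZVP//B3LYP-D3(BJ)/def2-SVP in the gas phase.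

There remain the shifts of the barrier against the geometry's own level, in the same order of levels. According to the calculation, set against B3LYP-D3(BJ)/def2-SVP, B3LYP/def2-SVP//B3LYP-D3(BJ)/def2-SVP moves the barrier, counted from the minimum at the reactant end of the path, by 0.1 kcal/mol, which counts as about the same, both in electronic energy in the gas phase. Next, set against B3LYP-D3(BJ)/def2-SVP, M06-2X/def2-TZVP//B3LYP-D3(BJ)/def2-SVP raises the barrier, counted from the minimum at the reactant end of the path, by 4.4 kcal/mol, both in electronic energy in the gas phase. Finally, set against B3LYP-D3(BJ)/def2-SVP, ωB97M-V/def2-TZVP//B3LYP-D3(BJ)/def2-SVP raises the barrier, counted from the minimum at the reactant end of the path, by 3.7 kcal/mol, both in electronic energy in the gas phase.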